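Two bonds have to break in `CC(=O)[C@@:8]1(C(F)(F)F)[CH2:1][C:4](=O)[O:6]1>>CC(=O)[C:8](C(F)(F)F)=[O:6].O=[C:4]=[CH2:1]`, C1-C8 and O6-C4, and two others, C1-C4 and C8-O6, each rise to a double bond. The step drawn here, read from left to right, is a [2+2] cycloreversion of a beta-lactone to a ketene and a carbonyl compound. The reactant, `CC(=O)[C@@:8]1(C(F)(F)F)[CH2:1][C:4](=O)[O:6]1`, is built around a four-membered ring of three carbon atoms and one oxygen atom, joined in the sequence C8, C1, C4, O6 and closed by the single bond between O6 and C8. C4 is the carbonyl carbon of the lactone: it carries an exocyclic oxygen through a double bond and has single bonds to C1 and O6. C1 is a methylene group with two hydrogens, placed between C4 and C8. O6 is the ring oxygen, bonded to C4 on one side and C8 on the other. C8 carries four different groups: C1, O6, an acetyl group and a trifluoromethyl group. It is therefore a stereocentre, with its configuration drawn in the reactant. The two bonds that break share no atom, so the ring separates into two fragments, one holding C1 and C4, the other C8 and O6. No hydrogen moves, and every species as drawn is neutral. The bonds to the acetyl and trifluoromethyl groups stay in place, as does the exocyclic oxygen on C4. In the ketene, `[CH2:1]=[C:4]=O`, C4 bears two double bonds, one to the methylene carbon C1 and one to its oxygen. In the carbonyl compound, `CC(=O)[C:8](=[O:6])C(F)(F)F`, C8 bears a new double bond to O6 and has lost its stereocentre, and the new carbonyl group stands directly beside that of the acetyl group. Both barriers are electronic energies in the gas phase, counted from the reactant at its lowest located minimum, on geometries from B3LYP-D3(BJ)/def2-SVP. 52.3 kcal/mol at B3LYP/def2-SVP, 51.7 kcal/mol at B3LYP-D3(BJ)/def2-SVP: this step's barrier moves by -0.6 kcal/mol between the two. That move has a median of -0.6 kcal/mol in its class (164 steps computed alike) and runs from -1.1 kcal/mol to 0.0 kcal/mol in eight of ten: this step lies inside that span. For a next step of this class computed alike: add the class's median to the barrier at B3LYP/def2-SVP and allow for 0.6 kcal/mol: in eight of ten or more of these steps the sum lay that near the barrier at B3LYP-D3(BJ)/def2-SVP. For this step too the sum came within the allowance: 51.7 kcal/mol, 0.0 kcal/mol from its barrier at B3LYP-D3(BJ)/def2-SVP; with nothing added the two barriers lie 0.6 kcal/mol apart; this step is itself among the 164 steps counted.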